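What barrier and what reaction energy do six levels of theory give for the step `CS[C:6](=[S:3])[O:2][CH2:1]/[CH:5]=[CH:8]/Br>>CS[C:6]([S:3][C@@H:8](Br)[CH:5]=[CH2:1])=[O:2]` on one set of structures?

The bond S3-C8 has to form and the bond O2-C1 has to break. In the drawn structures, C6-O2 rises to a double bond and S3-C6 drops to a single bond. In the allyl chain, C1-C5 rises to a double bond and C5-C8 drops to a single bond. The methylthio group stays on C6 throughout. The bromine stays on C8, which starts as an alkene carbon and ends as a saturated carbon bonded to S3, C5, bromine and hydrogen. The step drawn here, read from left to right, is a [3,3] rearrangement of an O-allylic thiono compound to the S-allylic thiolo compound, drawn as one step.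

At the saddle point, the reacting atoms S3, C6, O2, C1, C5 and C8 form a ring of six atoms, a boat. This saddle point and the minima on both sides were optimised at B3LYP-D3(BJ)/def2-SVP, and each of the other levels is a single point on those structures. So two questions are open. How high is the saddle point at the geometry's own level, and what does each other level give for the same structures?

Unless something else is named, barriers are counted from the reactant at its lowest located minimum and given in electronic energy, in the gas phase, at B3LYP-D3(BJ)/def2-SVP. The starting figure for the step is a barrier that comes to 27.2 kcal/mol above the reactant at its lowest located minimum, in electronic energy at B3LYP-D3(BJ)/def2-SVP in the gas phase. Between the two ends of the path the calculation finds a reaction energy of -10.0 kcal/mol between the reactant and the product, each at its lowest located minimum, in electronic energy at B3LYP-D3(BJ)/def2-SVP in the gas phase.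

First, the functional of the geometry's level stays and its basis set changes. The step now shows a barrier that comes to 25.5 kcal/mol above the reactant at its lowest located minimum, in electronic energy at B3LYP-D3(BJ)/def2-TZVP//B3LYP-D3(BJ)/def2-SVP in the gas phase, along with a reaction energy of -12.6 kcal/mol between the reactant and the product, each at its lowest located minimum, in electronic energy at B3LYP-D3(BJ)/def2-TZVP//B3LYP-D3(BJ)/def2-SVP in the gas phase. Set against B3LYP-D3(BJ)/def2-SVP, B3LYP-D3(BJ)/def2-TZVP//B3LYP-D3(BJ)/def2-SVP lowers the barrier, counted from the reactant at its lowest located minimum, by 1.7 kcal/mol; both barriers are in electronic energy in the gas phase.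

What happens with another functional on that basis set? With PBE0-D3(BJ)/def2-TZVP, the calculation yields a barrier that comes to 29.4 kcal/mol above the reactant at its lowest located minimum, in electronic energy at PBE0-D3(BJ)/def2-TZVP//B3LYP-D3(BJ)/def2-SVP in the gas phase, and the two ends stand at a reaction energy of -11.8 kcal/mol between the reactant and the product, each at its lowest located minimum, in electronic energy at PBE0-D3(BJ)/def2-TZVP//B3LYP-D3(BJ)/def2-SVP in the gas phase. Set against B3LYP-D3(BJ)/def2-SVP, PBE0-D3(BJ)/def2-TZVP//B3LYP-D3(BJ)/def2-SVP raises the barrier, counted from the reactant at its lowest located minimum, by 2.2 kcal/mol; both barriers are in electronic energy in the gas phase.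

A third functional on this basis set comes next. For the saddle point the calculation returns a barrier that comes to 33.3 kcal/mol above the reactant at its lowest located minimum, in electronic energy at ωB97M-V/def2-TZVP//B3LYP-D3(BJ)/def2-SVP in the gas phase, and for the overall change a reaction energy of -11.8 kcal/mol between the reactant and the product, each at its lowest located minimum, in electronic energy at ωB97M-V/def2-TZVP//B3LYP-D3(BJ)/def2-SVP in the gas phase. Set against B3LYP-D3(BJ)/def2-SVP, ωB97M-V/def2-TZVP//B3LYP-D3(BJ)/def2-SVP raises the barrier, counted from the reactant at its lowest located minimum, by 6.1 kcal/mol; both barriers are in electronic energy in the gas phase.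

Then the first basis set comes back, under another functional. Here the step has a barrier that comes to 34.9 kcal/mol above the reactant at its lowest located minimum, in electronic energy at ωB97X-D/def2-SVP//B3LYP-D3(BJ)/def2-SVP in the gas phase, paired with a reaction energy of -9.0 kcal/mol between the reactant and the product, each at its lowest located minimum, in electronic energy at ωB97X-D/def2-SVP//B3LYP-D3(BJ)/def2-SVP in the gas phase. Set against B3LYP-D3(BJ)/def2-SVP, ωB97X-D/def2-SVP//B3LYP-D3(BJ)/def2-SVP raises the barrier, counted from the reactant at its lowest located minimum, by 7.7 kcal/mol; both barriers are in electronic energy in the gas phase.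

The remaining level has a basis set of its own. Its figure for the saddle point is a barrier that comes to 35.9 kcal/mol above the reactant at its lowest located minimum, in electronic energy at M06-2X/6-31G(d)//B3LYP-D3(BJ)/def2-SVP in the gas phase, and for the two ends a reaction energy of -7.3 kcal/mol between the reactant and the product, each at its lowest located minimum, in electronic energy at M06-2X/6-31G(d)//B3LYP-D3(BJ)/def2-SVP in the gas phase. Set against B3LYP-D3(BJ)/def2-SVP, M06-2X/6-31G(d)//B3LYP-D3(BJ)/def2-SVP raises the barrier, counted from the reactant at its lowest located minimum, by 8.7 kcal/mol; both barriers are in electronic energy in the gas phase.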